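Notes to self, on one ring closure. The forecaster could see the drawn structures, the list of bonds that change, the level and the medium. It could see no energy, no distance and no bond order from the calculation. The step as drawn: `C/[N:8]=[C:9](\c1cccc(Cl)c1)[N:2]=[N+:1]=[N-:6]>>C[n:8]1[c:9](-c2cccc(Cl)c2)[n:2][n:1][n:6]1`. The step drawn here, read from left to right, is an azide-tetrazole ring closure.

Reading the left side: N8 carries the methyl group and is double-bonded to C9. C9 also carries the meta-chlorophenyl ring and N2. The azide chain runs N2, N1, N6, so N6 is its terminal nitrogen. As drawn, N1 bears the formal plus charge and N6 the formal minus charge. N8-N6 is the new bond, and it closes the ring. The product on the right has a five-membered ring of one carbon and four nitrogens, with the methyl group and the aryl group on neighbouring ring atoms.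

Now the forecaster's line of thought. The forecaster reasoned that an intramolecular closure of this kind should be easy. The forecaster assumed that the drawn geometry at the carbon-nitrogen double bond would let the N8 lone pair reach the azide without isomerization. A cost should come from the azide, which would have to bend from linear toward the angle needed in the ring. The forecaster expected the meta chlorine to raise the barrier slightly and the methyl group to make N8 slightly more nucleophilic. The forecaster judged that these effects would fix the barrier at one definite height. The forecaster reasoned that N8-N6 would already have to be short at the transition state for the pi system to begin reorganizing. The forecaster inferred a definite N8-N6 distance from this. The forecaster concluded that the transition state would be central given the bending required of the azide.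

Now the energies. The level is ωB97M-V/def2-TZVP//B3LYP-D3(BJ)/def2-SVP in the gas phase and the energies are given in electronic energy, unless something else is named; a barrier is counted from the reactant at its lowest located minimum. The saddle point linking the two structures carries a single imaginary frequency of 283i cm-1. The climb to it comes out as a barrier in electronic energy above the reactant at its lowest located minimum at ωB97M-V/def2-TZVP//B3LYP-D3(BJ)/def2-SVP in the gas phase that comes to 13.8 kcal/mol. The blind forecast of 22.0 kcal/mol for the barrier in electronic energy above the reactant at its lowest located minimum at ωB97M-V/def2-TZVP//B3LYP-D3(BJ)/def2-SVP in the gas phase was 8.2 kcal/mol too high. For product against reactant, the calculation has a -23.3 kcal/mol reaction energy in electronic energy between the separate, relaxed molecules of the two sides at ωB97M-V/def2-TZVP//B3LYP-D3(BJ)/def2-SVP in the gas phase.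

Next, the new bond itself. Along the computed path it shows an N8-N6 distance of 1.35 Å at the product end of the path and an N8-N6 distance of 2.19 Å at the transition state. The forecast of 2.00 Å for N8-N6 was 0.19 Å too short.

That leaves the electrons and the bond orders. The bond orders are of Wiberg's kind, in the IAO basis and the charges are IAO charges, at B3LYP-D3(BJ)/def2-SVP. The methyl-bearing nitrogen shows a charge of -0.32 e on N8 at the reactant end of the path and a charge of -0.25 e on N8 at the transition state. Its partner across the new bond, the azide terminus, shows a charge of -0.13 e on N6 at the reactant end of the path and a charge of -0.08 e on N6 at the transition state.

How far has the ring closure come at the saddle point? N8-N6 stands at 23% of its change in bond order. The optimised structure has an N8-N6 bond order of 0.32 and a C9-N2 bond order of 1.09. The other two bonds on the list stand at an N8-C9 bond order of 1.74 and an N1-N6 bond order of 2.21. Along the path the bonds change in one stage. As for where the saddle point sits on that path, the blind forecast that the transition state would be central does not hold: the transition state is early.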